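The starting ring `C[CH:5]1[O:3][NH:2][CH:9](O)[CH2:8]1` has five members: C5, O3, N2, C9 and C8. C5 carries a methyl group and is bonded to the ring oxygen O3. C9 carries a hydroxyl group and is bonded to the ring nitrogen N2, which bears one hydrogen. C8 is a methylene group that links C5 and C9.

What has to happen to reach the products `[H]/[O+]=[CH:9]\[NH:2][O-:3]` and `C[CH:5]=[CH2:8]`? Two ring bonds are cut. C5-O3 breaks, and C9-C8 breaks. The pair C5 and C8 leaves as propene, where C5-C8 rises to a double bond. The three atoms C9, N2 and O3 stay joined in the other fragment, drawn with a negative formal charge on O3 and a positive one on the former hydroxyl oxygen, which is now doubly bonded to C9. At the saddle point the reacting atoms form a ring of five atoms.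

Where do the geometries come from? The saddle point and the minima on both sides of it were optimised at B3LYP-D3(BJ)/def2-SVP in the gas phase, and each of the other levels is a single point on those structures.

How are the energies counted? Throughout, barriers are counted from the minimum at the reactant end of the path; unless something else is named they are given in electronic energy, in the gas phase, at B3LYP-D3(BJ)/def2-SVP.

How high is the barrier at each of these levels? The calculation finds that, with the saddle point and the minima on both sides kept as optimised at B3LYP-D3(BJ)/def2-SVP, the barrier in electronic energy above the minimum at the reactant end of the path in the gas phase comes to 39.3 kcal/mol at B3LYP-D3(BJ)/def2-SVP, 40.5 kcal/mol at B3LYP/def2-SVP, 48.5 kcal/mol at M06-2X/def2-TZVP and 48.4 kcal/mol at ωB97M-V/def2-TZVP.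

What separates the two ends of the path? At the geometry's own level the calculation gives a reaction energy in electronic energy between the minima at the two ends of the path at B3LYP-D3(BJ)/def2-SVP in the gas phase that comes to 24.4 kcal/mol. With the dispersion term left out it gives a reaction energy in electronic energy between the minima at the two ends of the path at B3LYP/def2-SVP//B3LYP-D3(BJ)/def2-SVP in the gas phase that comes to 23.5 kcal/mol. The next level yields a reaction energy in electronic energy between the minima at the two ends of the path at M06-2X/def2-TZVP//B3LYP-D3(BJ)/def2-SVP in the gas phase that comes to 28.6 kcal/mol. The fourth level yields a reaction energy in electronic energy between the minima at the two ends of the path at ωB97M-V/def2-TZVP//B3LYP-D3(BJ)/def2-SVP in the gas phase that comes to 29.2 kcal/mol.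

What does the dispersion term do to the barrier? According to the calculation, at B3LYP-D3(BJ)/def2-SVP, in electronic energy, the D3(BJ) dispersion term lowers the barrier, counted from the minimum at the reactant end of the path, by 1.3 kcal/mol.

How does the barrier of this one saddle point move when the geometry's own level is exchanged for each of the two others? For the first of them, in electronic energy in the gas phase, the change from B3LYP-D3(BJ)/def2-SVP to M06-2X/def2-TZVP//B3LYP-D3(BJ)/def2-SVP raises the barrier, counted from the minimum at the reactant end of the path, by 9.2 kcal/mol. For the second, in electronic energy in the gas phase, the change from B3LYP-D3(BJ)/def2-SVP to ωB97M-V/def2-TZVP//B3LYP-D3(BJ)/def2-SVP raises the barrier, counted from the minimum at the reactant end of the path, by 9.2 kcal/mol.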